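How high is the barrier for this ring? Turn to the drawing. `[OH:7][CH:5]1[CH2:3][CH2:1][N:8]([CH2:4][CH2:6]1)C(C1(CC1)c1ccc(cc1)N1C(c2n(nc(c2CC1)C(F)(F)F)-c1ccc(OC)cc1)=O)=O` Find the ring that holds N8, and read its atoms in order, C4-C6-C5-C3-C1-N8, with C4 bonded back to N8 to close the loop. What happens here is a piperidine ring moving out of its chair. N8 carries a carbonyl group, and the carbonyl carbon is bonded to a cyclopropane ring. That cyclopropane carbon also bears a benzene ring, which leads on to a lactam fused to a pyrazole, and the pyrazole holds a trifluoromethyl group and a methoxyphenyl group. The chair is the one in which O7 on C5 is equatorial. C5 sits across the ring from N8, and O7 carries H7. OrbMol v2 (a neural network potential) provided structures and energies.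

Before any energy was computed, the forecaster read the ring as an amide-capped piperidine and took N8 to be nearly flat and conjugated with the carbonyl, which made the torsions around it softer than those of an all-carbon ring and the way out of the chair somewhat cheaper than in cyclohexane. The forecaster placed the eclipsing penalty along C3-C5 and C4-C6, on either side of the carbinol carbon, and pictured a half-chair-like structure at the top of the barrier, with the ring atoms around one of those stretches close to coplanar. O7 was judged to start in its preferred position and to turn roughly isoclinal in the twist-boat, adding little strain while twisting relieved a flagpole contact. The forecaster dismissed a good hydrogen bond, finding the hydroxyl too far from the carbonyl oxygen, which pointed outward from N8, and the amide nitrogen a poor acceptor, and allowed at most a small gas-phase stabilisation from O7 and H7 lying over the ring. The cyclopropyl quaternary centre on the carbonyl was seen to crowd C1 and C4 in the amide plane already in the chair, and the forecaster thought twisting might ease this a little, in favour of the twist-boat. The aryl lactam and everything beyond it were set aside as remote spectators. The forecaster therefore put the barrier slightly below the carbocyclic value, and the twist-boat a bit nearer the chair than in cyclohexane.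

What did the calculation find? A chair lies at the start and a twist-boat at the end. Counting starts at the starting minimum, with gas-phase electronic energy. The path out of the chair crosses a 9.4 kcal/mol barrier. The path was followed from a single initial conformer. The guess for the barrier, 9.8 kcal/mol, was 0.4 kcal/mol too high. The step ends 3.4 kcal/mol above its start. The twist-boat faces a barrier of 6.0 kcal/mol for the way back. The guess of 4.5 kcal/mol for end minus start ended up 1.1 kcal/mol too high. The potential approximates ωB97M-V with def2-TZVPD. Now follow the hydroxyl group on C5, made of O7 and H7. The group joined through C5-O7 turns as well. What of N8, bonded to C1, C4 and the carbonyl carbon? At the top of the barrier the sum of the three bond angles at N8 comes to 360°; it is about 360° in the chair and about 360° in the twist-boat. The step ends before the inverted chair, which was left out.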